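A: Start from the drawing. The reactant `O[c:9]1[cH:4][cH:5]o[n:3]1` is a five-membered ring holding a nitrogen, N3, and an oxygen next to each other. C9 carries the hydroxyl group and is bonded to N3 and to C4. C4 and C5 each carry one hydrogen, and C5 is bonded to the ring oxygen.

B: And the product?

A: The product `O[C:9]1=[CH:4][CH:5]2O[N:3]12` keeps every bond of the drawn ring and has one in addition. C5-N3 forms across the ring. That gives a three-membered ring of nitrogen, carbon and oxygen fused to a four-membered ring of N3, C9, C4 and C5. In the drawing the double bond now stands between C9 and C4.

B: What would one make of it with no numbers at hand?

A: The forecaster reasoned that the flat ring would have to give up its delocalization altogether. It thought that the hydroxyl group on C9 would stabilise the starting ring and so work against the closure. The forecaster judged that the bicyclic product should lie at a great height above the reactant. From that it inferred that the transition state should come late, with the new bond already substantially made.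

B: And the shape of the path?

A: The forecaster argued that only one bond forms and nothing breaks, so the path should run smoothly in one stage. For the barrier it expected the cost of the lost delocalization plus the cost of building the small rings, ending somewhat above the product.

B: Then let us walk the path. Conventions, please.

A: For what comes now, energies are given in electronic energy at B3LYP-D3(BJ)/def2-SVP in the gas phase, unless something else is named, and a barrier is counted from the minimum at the reactant end of the path. Also, by bond order is meant the Wiberg bond order in the IAO basis, by charge the IAO charge.

B: Where does the top of the path lie, and where do C5 and N3 stand there?

A: In the calculation, at 20% of the stretch of the path in which the bonds change the electronic energy at B3LYP-D3(BJ)/def2-SVP in the gas phase is 96.8 kcal/mol above the minimum at the reactant end of the path, with C5-N3 at 1.86 Å (bond order 0.43).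

B: So that point is the saddle itself?

A: Yes, the transition state comes at 20% of the stretch of the path in which the bonds change. On its position: the blind forecast that the transition state would be late does not hold: judged by how far the bond changes have come, the transition state is early.

B: Give me the barrier as a figure, and at the second level too.

A: The path's own level yields a barrier in electronic energy above the minimum at the reactant end of the path at B3LYP-D3(BJ)/def2-SVP in the gas phase that comes to 96.8 kcal/mol. The single-point check has a barrier in electronic energy above the minimum at the reactant end of the path at ωB97M-V/def2-TZVP//B3LYP-D3(BJ)/def2-SVP in the gas phase that comes to 93.1 kcal/mol.

B: How does that sit with the blind estimate?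

A: The blind forecast of 62.0 kcal/mol for the barrier in electronic energy above the minimum at the reactant end of the path at B3LYP-D3(BJ)/def2-SVP in the gas phase lies 34.8 kcal/mol under the calculated value.

B: Beyond the saddle, what should I watch?

A: The same contact, C5-N3, and the energy beside it. Look close to the product end of the stretch.

B: What stands there?

A: The computed path shows that at 95% of the stretch of the path in which the bonds change the electronic energy at B3LYP-D3(BJ)/def2-SVP in the gas phase is 78.3 kcal/mol above the minimum at the reactant end of the path, with C5-N3 at 1.52 Å (bond order 0.89).

B: Is there any second phase between those two points?

A: The blind forecast that the path would run in one stage holds: the path has a single stage.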